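`C1(N(Cc2ccc(-c3ccccc3)cc2)c2c(cc(O[CH2:1][N:5]3[CH2:4][C@H:6]([CH2:2][CH2:7][CH2:3]3)[CH3:8])cc2)C1=O)=O`

Every bond persists through this step, and the isatin core, the biphenylmethyl arm on its ring nitrogen and the ether oxygen on its benzene ring all come through unaltered. C6 also keeps its configuration, as the only stereocentre of the saturated ring. Start and end are drawn alike: `C1(N(Cc2ccc(-c3ccccc3)cc2)c2c(cc(O[CH2:1][N:5]3[CH2:4][C@H:6]([CH2:2][CH2:7][CH2:3]3)[CH3:8])cc2)C1=O)=O`. The moving part is that saturated ring, which runs N5-C3-C7-C2-C6-C4 and back to N5. Its two outward groups are the methyl carbon C8 on C6 and the methylene carbon C1, which joins N5 to the ether oxygen. The step is a piperidine ring leaving its chair. C8 on C6 is axial and C1 on N5 is equatorial in the starting chair. Behind both geometries and energies stands a neural network potential, OrbMol v2.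

The forecaster began from the familiar cost of taking a saturated amine ring out of its chair, and it held that the nitrogen softened the torsions around C4 and C3, as carbon-nitrogen bonds and the lone pair bring less eclipsing than a carbon-hydrogen pair. It then took the axial methyl C8 as a source of mild strain, with only a hydrogen on C7 and the lone pair on N5 as its syn-axial partners. Leaving the chair, it reasoned, relieved that crowding and brought both the transition region and the twist-boat down a little relative to the start. It also saw the lone pair on N5 donating into the antibonding orbital of the carbon-oxygen bond at C1, and it judged that this alignment largely survived the twist at a small cost. The isatin and biphenyl parts it set aside as distant spectators. It committed to a barrier a little below the parent value and an uphill change a little under the parent's.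

The calculation followed the ring from the starting chair to the next minimum along the path. A chair lies at the start and a twist-boat at the end. The total pucker of the ring reads 0.58 Å at the top, against 0.57 Å in the chair and 0.78 Å in the twist-boat. The total of the bond angles around N5 goes from about 340° in the chair to 335° at the top and to about 340° in the twist-boat. The potential was fitted to ωB97M-V in def2-TZVPD.

The energies come from that same path. The measure is gas-phase electronic energy, from the starting form.

The computation finds a climb of 10.3 kcal/mol to the saddle point. The path started from a single starting conformer. On the barrier the forecaster gave 9.6 kcal/mol, which is 0.7 kcal/mol too low. The second minimum sits 4.3 kcal/mol above the first, and the profile carries 6.0 kcal/mol for the reverse step. On the end minus the start the forecaster gave 4.7 kcal/mol, which is 0.4 kcal/mol too high. A chair with an axial group need not be the lower of the ring's two chairs. This is the first leg of a ring inversion; the way on to the other chair was not computed.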